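In `Fc1cc(F)cc([C@H:3]([CH2:5][CH:4]=[CH2:9])[CH:7]=[CH2:1])c1>>Fc1cc(F)cc(/[CH:3]=[CH:7]/[CH2:1][CH2:9][CH:4]=[CH2:5])c1`, the bond to be made is C9-C1 and the bond to be broken is C5-C3. The step drawn here, read from left to right, is a Cope rearrangement. The reactant is an open chain of six carbons, read as C1, C7, C3, C5, C4, C9, with a double bond at each end. C1 and C7 belong to a vinyl group, and C5, C4 and C9 belong to an allyl group. Both groups are attached to C3, which also carries one hydrogen and a difluorophenyl group. C3 thus has four different substituents and is drawn as a stereocentre. The two chain ends, C1 and C9, are methylene carbons. C9-C1 forms between these two ends. C5-C3, the single bond at the centre of the chain, breaks in the same step. C7-C1 drops to a single bond. C9-C4 drops to a single bond. C3-C7 rises to a double bond. C4-C5 rises to a double bond. The product is again an open chain of six carbons, now read as C3, C7, C1, C9, C4, C5, with a double bond at each end. C3 now stands at a chain end and bears the difluorophenyl group and one hydrogen. Its double bond to C7 is drawn E, with the aryl group and C1 on opposite sides. C4 and C5 now make up a vinyl group, with C5 as its terminal methylene carbon. C1 and C9 are adjacent methylene carbons at the centre of the chain. The stereocentre at C3 is gone. Of the six reacting atoms, C3 alone carries a substituent other than hydrogen and the chain carbons. That substituent is a phenyl ring with a fluorine atom at both positions meta to its attachment to C3, and neither fluorine stands on a reacting atom. At the saddle point, C1, C7, C3, C5, C4 and C9 form a ring of six atoms with the shape of a boat.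

How far a bond has come means the share that it has made of its change in Wiberg bond order between the path's two ends; energies are electronic, at B3LYP-D3(BJ)/def2-SVP, in the gas phase, counted from the minimum at the reactant end of the path. The barrier comes to 33.9 kcal/mol, the reaction energy to -5.9 kcal/mol. The saddle point has C9-C1 at 2.35 Å (bond order 0.32) and C5-C3 at 2.28 Å (bond order 0.35). At the saddle point the two forming and breaking bonds have come 48% of their way on the mean; its class, 509 steps computed alike, has a median of 49%, with eight of ten from 47% to 53%: this step lies at the lower edge of that span, within a point of its end. Halved at the median of their reaction energies, -2.0 kcal/mol, these steps show a median of 48% at the saddle points of the half with the lower reaction energies and of 50% in the other half: in this class the bonds have come less far at the saddle points of the steps with the lower reaction energies; this step is of the half with the lower reaction energies. Three classes, computed alike and ordered by their median reaction energies, each with that median and, behind it, the median of how far the bonds have come at its saddle points: 45 steps of the kind an addition of a singlet carbene to an alkyne (a cyclopropene forms): -66.8 kcal/mol, 26%; 45 steps of the kind a 1,3-dipolar cycloaddition of an azimine to an alkene: -26.9 kcal/mol, 39%; this step's own class, 509 steps: -2.0 kcal/mol, 49%. Within 4 points of the median of this step's class: there lie eight of ten or more of its steps, and so much a next step of the class has to allow for; less far the lower that next step's reaction energy. B3LYP-D3(BJ)/def2-SVP puts this step's barrier too low: on the same geometries ωB97M-V/def2-TZVP gives 43.2 kcal/mol.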